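Let us begin with what the forecaster could see: the structures, the bonds that change, the level, the medium and the question. It saw no number of the calculation. We put the step on the board: `CCC(=O)[C:1]([S:2][CH2:8][CH:4]=[CH2:5])=[CH2:6]>>CCC(=O)[C:1](=[S:2])[CH2:6][CH2:5][CH:4]=[CH2:8]`. As drawn, from left to right, this step is a Claisen-type [3,3]-sigmatropic rearrangement of an allyl vinyl or allyl aryl ether, sulfide or amine.

Let us read the left side together. Sulfur S2 stands between C1 and C8. C1 carries the propanoyl group and a double bond to the methylene end C6. C8 is a methylene carbon joined to C4, and C4 is double-bonded to the methylene end C5. If we walk along the chain from C6 through C1, S2, C8 and C4 to C5, we count six atoms. The new bond C6-C5 forms between the two ends of that chain, and S2-C8 breaks in the middle of it. In the same step C1-S2 rises to a double bond, C8-C4 rises to a double bond, C6-C1 drops to a single bond and C4-C5 drops to a single bond. On the right, C1 keeps the propanoyl group and now bears the sulfur as a thiocarbonyl.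

Three questions stand open on the board: how high the climb is, how long the two changing bonds are at the saddle point, and where on the path that saddle point stands.

The forecaster assumed a parent barrier for the sulfur system somewhat below that of the oxygen analogue. It reasoned that the acyl group on C1 would take off a small amount. The forecaster reasoned that the reaction would be only moderately downhill, since it judged the thiocarbonyl product to be not strongly stabilized. It expected a central transition state. The forecaster expected S2-C8 to be the longer of the two changing bonds at the saddle point, since it thought a sulfur bond inherently long and this one departing. It guessed one value for the barrier and one length for each of these bonds.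

Now we turn to the calculation, with the lengths to begin with. For the new bond, the computed path has C6-C5 measuring 1.56 Å at the product end of the path and C6-C5 measuring 2.06 Å at the transition state. The forecast of 2.25 Å for C6-C5 is 0.19 Å longer than the calculated value. On the sulfur side we find S2-C8 measuring 1.86 Å at the reactant end of the path and S2-C8 measuring 2.26 Å at the transition state. The forecast of 2.45 Å for S2-C8 is 0.19 Å longer than the calculated value.

Where on the path are we? For that we need a scale: the charges are IAO charges and the bond orders are of Wiberg's kind, in the IAO basis, at B3LYP-D3(BJ)/def2-SVP. The two bonds that form and break carry a C6-C5 bond order of 0.46 at the transition state and an S2-C8 bond order of 0.52. Among the bonds that swap between single and double, we find a C1-S2 bond order of 1.33 and a C8-C4 bond order of 1.41. Their partners have a C6-C1 bond order of 1.41 and a C4-C5 bond order of 1.44. C6-C5 has covered 48% of the way to its product bond order, and S2-C8 has covered 46% of the way to its product bond order. On average the two forming and breaking bonds stand at 47% of their change in bond order, with a synchronicity of 0.98 at the transition state. The blind forecast that the transition state would be central holds: the saddle point is central. Along the path the bonds change in one stage.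

Next we look at the charges. On sulfur we have a charge of 0.10 e on S2 at the reactant end of the path and a charge of 0.00 e on S2 at the transition state. On the vinyl end we have a charge of -0.23 e on C6 at the reactant end of the path and a charge of -0.21 e on C6 at the transition state.

That leaves the height of the climb. Barriers are counted from the reactant at its lowest located minimum; unless something else is named they are given in enthalpy, in the gas phase, at ωB97M-V/def2-TZVP//B3LYP-D3(BJ)/def2-SVP. The step as a whole comes with a reaction energy of -1.4 kcal/mol in enthalpy between the separate, relaxed molecules of the two sides at ωB97M-V/def2-TZVP//B3LYP-D3(BJ)/def2-SVP in the gas phase. What does a surrounding medium do to the climb? Going from the gas phase to the SMD (solvation model based on density) continuum model of acetonitrile at B3LYP-D3(BJ)/def2-SVP, in electronic energy, moves the barrier, counted from the reactant at its lowest located minimum, by 0.5 kcal/mol, which counts as about the same. For the second medium, going from the gas phase to the SMD (solvation model based on density) continuum model of toluene at B3LYP-D3(BJ)/def2-SVP, in electronic energy, moves the barrier, counted from the reactant at its lowest located minimum, by 0.7 kcal/mol, which counts as about the same. Back on the isolated molecule, we compare the functionals. With the saddle point and the minima on both sides kept as optimised at B3LYP-D3(BJ)/def2-SVP, the barrier in enthalpy above the reactant at its lowest located minimum in the gas phase comes to 16.5 kcal/mol at B3LYP-D3(BJ)/def2-SVP, 17.5 kcal/mol at B3LYP/6-31G(d), 21.0 kcal/mol at M06-2X/def2-TZVP, 16.5 kcal/mol at PBE0-D3(BJ)/def2-SVP and 22.4 kcal/mol at ωB97M-V/def2-TZVP. The blind forecast of 26.0 kcal/mol for the barrier in enthalpy above the reactant at its lowest located minimum at ωB97M-V/def2-TZVP//B3LYP-D3(BJ)/def2-SVP in the gas phase lies 3.6 kcal/mol over the calculated value.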